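Let me read the drawing. The reactant is `COC[c:4]1[n:1][n:6](C)[c:8](=O)[o:2]1`. It is a five-membered ring. C4 carries the methoxymethyl group, and that side chain ends in a methoxy group. N6 carries a methyl group. C8 carries the carbonyl oxygen. O2 links C4 to C8. N1 links C4 to N6. So the ring runs C4, N1, N6, C8, O2, and back to C4.

Now the whole step: `COC[c:4]1[n:1][n:6](C)[c:8](=O)[o:2]1>>COC[C:4]#[N+:1][N-:6]C.O=[C:8]=[O:2]`. The step drawn here, read from left to right, is a loss of carbon dioxide from a 1,3,4-oxadiazol-2(3H)-one to a nitrile imine.

I mark the changes. C4-O2 breaks. N6-C8 breaks. Both are ring bonds, and cutting both splits the ring into two fragments. One fragment holds C8, O2 and the carbonyl oxygen. That fragment is `O=[C:8]=[O:2]`, and the drawing shows C8-O2 as a double bond in it. The other fragment is `COC[C:4]#[N+:1][N-:6]C`. C4 keeps the methoxymethyl group there, and N6 keeps the methyl group. The drawing puts a triple bond between C4 and N1. N1 bears a plus charge and N6 bears a minus charge. That settles what the structures tell me. The rest needs numbers.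

Unless something else is named, an energy here is an electronic energy at B3LYP-D3(BJ)/def2-SVP in the gas phase, and a barrier is counted from the minimum at the reactant end of the path. The bond orders are of Wiberg's kind, in the IAO basis.

I take the two bonds that break and look at C4-O2 and N6-C8. 2% into the stretch of the path in which the bonds change, the electronic energy at B3LYP-D3(BJ)/def2-SVP in the gas phase stands at 10.1 kcal/mol above the minimum at the reactant end of the path; C4-O2 is 1.50 Å long (bond order 0.95), N6-C8 is 1.39 Å long (1.10).

Where does the transition state lie? The transition state comes at 52% of the stretch of the path in which the bonds change.

How high is the top? The climb comes out as a barrier of 52.4 kcal/mol in electronic energy above the minimum at the reactant end of the path at B3LYP-D3(BJ)/def2-SVP in the gas phase. Right beside it stands a barrier of 58.6 kcal/mol in electronic energy above the minimum at the reactant end of the path at ωB97M-V/def2-TZVP//B3LYP-D3(BJ)/def2-SVP in the gas phase.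

How far have the bond changes come at that saddle point? Judged by how far the bond changes have come at the transition state, 69% on average (under 40% early, over 60% late), the transition state is late; the per cent of the stretch says where it lies on the way, which is another measure.

Do C4-O2 and N6-C8 change together or one after the other? Along the path N6-C8 lags behind C4-O2. Along the path the bonds change in one stage.

Where does each bond reach the midpoint of its change? C4-O2 reaches half of its change at 26% of the stretch of the path in which the bonds change, and N6-C8 reaches half of its change at 54% of that stretch.

I go on along the path and look again at C4-O2 and N6-C8. 74% into the stretch of the path in which the bonds change, the electronic energy at B3LYP-D3(BJ)/def2-SVP in the gas phase stands at 50.1 kcal/mol above the minimum at the reactant end of the path; C4-O2 is 2.79 Å long (bond order 0.03), N6-C8 is 1.91 Å long (0.35).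

The point at 74% of that stretch is not the path's end: its energy stands 10.1 kcal/mol above the minimum at the product end of the path. Then comes a reaction energy in electronic energy between the minima at the two ends of the path at B3LYP-D3(BJ)/def2-SVP in the gas phase that comes to 40.0 kcal/mol.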